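Start with what hangs on the reacting atoms in `COC(=O)[CH:9]=[N+:8]=[N-:3].c1coc([C:2]#[N:6])n1>>COC(=O)[C@@H:9]1[N:8]=[N:3][N:6]=[C:2]1c1ncco1`: on the left, C9 carries a methyl ester group and one hydrogen; on the right, C2 is the cyano carbon, attached directly to an oxazole ring. The step drawn here, read from left to right, is a 1,3-dipolar cycloaddition of a diazo compound to a nitrile.

The diazo partner is `COC(=O)[CH:9]=[N+:8]=[N-:3]`, the methyl ester of diazoacetic acid. Its reacting chain runs C9, N8, N3: C9 is double-bonded to N8, and N8 is double-bonded to N3. As drawn, N8 has the formal plus charge and N3, at the end of the chain, the formal minus charge. The nitrile is `[N:6]#[C:2]c1ncco1`. Its ring has five atoms as drawn: three carbons, one oxygen and one nitrogen. The cyano group sits on the ring carbon that lies between the ring oxygen and the ring nitrogen. C2-N6 is a triple bond, and N6 is the end of the group, with nothing else attached.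

Two bonds form: C9-C2 joins the two carbons, and N3-N6 joins the end nitrogen of the diazo chain to the nitrile nitrogen. No bond breaks as drawn, and no atom leaves. C9-N8 drops to a single bond, and C2-N6 drops to a double bond. N8-N3 is drawn double on both sides of the arrow.

The product, `COC(=O)[C@@H:9]1[N:8]=[N:3][N:6]=[C:2]1c1ncco1`, has one new ring of five atoms, made of C9, N8, N3, N6 and C2, with no formal charge on any of them. C9 now bears the ester group, its hydrogen and two ring bonds, and is drawn as a stereocentre; C2 bears the oxazole ring.

Barriers from the separated molecules, in electronic energy, in the gas phase, on geometries optimised at B3LYP-D3(BJ)/def2-SVP. The barrier of this step: 23.5 kcal/mol at M06-2X/def2-TZVP; 20.9 kcal/mol at ωB97M-V/def2-TZVP; the move, -2.6 kcal/mol. Of its class 47 steps are computed alike: for them that move has a median of -1.8 kcal/mol, and eight of ten lie between -2.9 kcal/mol and -1.0 kcal/mol: this step lies inside that span. What to allow for on a next step of this class computed alike: 1.1 kcal/mol around the barrier at M06-2X/def2-TZVP with the class's median added, as in eight of ten or more of these steps. On this step itself 23.5 kcal/mol with the median added gives 21.7 kcal/mol, 0.8 kcal/mol from the 20.9 kcal/mol at ωB97M-V/def2-TZVP: within that allowance; taken as it is, the barrier at M06-2X/def2-TZVP misses that at ωB97M-V/def2-TZVP by 2.6 kcal/mol; this step is one of the 47 steps counted.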